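`OC[CH2:8][NH:9][CH:2]=[O:6]`

Question: in the shift of the carbon C8 from nitrogen to oxygen within four N-substituted formamides, how high is the barrier in each member, and which charge at the transition state goes along with it?

Two bonds carry the reaction. C8-O6 forms and C8-N9 breaks. The atoms involved are C8, N9, C2 and O6, and they are already joined in a chain as drawn: C8 to N9, N9 to C2, C2 to O6. Closing the contact from O6 back to C8 makes a ring of four atoms at the transition state, in every member. The drawn structures also show what happens along the middle of the chain. N9-C2 rises to a double bond, and C2-O6 drops to a single bond. The hydrogen on N9 stays where it is, and the hydrogen on C2 likewise. For the hydroxymethyl member the whole change is written `OC[CH2:8][NH:9][CH:2]=[O:6]>>[H]/[N:9]=[CH:2]/[O:6][CH2:8]CO`.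

What differs from member to member? Only the group on C8, the carbon that migrates. It is attached directly to a reacting atom, one bond away from both the breaking and the forming bond. The reactants are `[O:6]=[CH:2][NH:9][CH2:8]CO` for the hydroxymethyl member, `C[C@@H](O)[CH2:8][NH:9][CH:2]=[O:6]` for the 1-hydroxyethyl member, `C#C[CH2:8][NH:9][CH:2]=[O:6]` for the ethynyl member and `N#C[CH2:8][NH:9][CH:2]=[O:6]` for the cyano member. As drawn they fall into two groups. In the hydroxymethyl and the 1-hydroxyethyl member, the atom next to C8 is a saturated carbon that bears a hydroxyl group; the two differ by one methyl group on that carbon. In the ethynyl and the cyano member, the atom next to C8 is a carbon with a triple bond, to a further carbon in one case and to nitrogen in the other. The ring of four atoms and the formamide part are the same throughout.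

How high is the climb for each of the four? On the convention of the energies: barriers are counted from the minimum at the reactant end of the path; unless something else is named they are given in electronic energy, in the gas phase, at ωB97M-V/def2-TZVP//B3LYP-D3(BJ)/def2-SVP. The calculation gives the four members in rising order of the barrier in electronic energy above the minimum at the reactant end of the path at ωB97M-V/def2-TZVP//B3LYP-D3(BJ)/def2-SVP in the gas phase: the hydroxymethyl member, 70.4 kcal/mol, and the 1-hydroxyethyl member, 71.1 kcal/mol, about the same; the ethynyl member, 72.4 kcal/mol; the cyano member, 74.1 kcal/mol. The spread of these values is a range of 3.7 kcal/mol between the lowest and the highest value of the barrier in electronic energy above the minimum at the reactant end of the path at ωB97M-V/def2-TZVP//B3LYP-D3(BJ)/def2-SVP in the gas phase in the series.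

Does the energy of the product side change along with this? The calculation gives, in rising order of the reaction energy in electronic energy between the minima at the two ends of the path at ωB97M-V/def2-TZVP//B3LYP-D3(BJ)/def2-SVP in the gas phase: the cyano member, 16.9 kcal/mol, and the ethynyl member, 17.1 kcal/mol, and the 1-hydroxyethyl member, 17.3 kcal/mol, and the hydroxymethyl member, 17.6 kcal/mol, about the same.

Next comes the transition state itself, and the state of the two bonds at C8. On the quantities used: the charges are IAO charges and the bond orders are of Wiberg's kind, in the IAO basis, at B3LYP-D3(BJ)/def2-SVP. As for its place on the path, the transition state is central in all four members. Which of the two bonds at C8 has come further? In the saturated group, at the transition state of the hydroxymethyl member, C8-N9 is further along than C8-O6, and the calculation finds that C8-N9 has made 66% of its change in bond order at the transition state of the hydroxymethyl member while C8-O6 has made 39% of its change in bond order. Its methyl-bearing neighbour gives the same kind of answer: at the transition state of the 1-hydroxyethyl member, C8-N9 is further along than C8-O6. In the group with the triple bond, N9-C8 is further along than O6-C8 at the transition state of the ethynyl member, and N9-C8 is further along than O6-C8 at the transition state of the cyano member. For the cyano member the calculation finds that N9-C8 has made 61% of its change in bond order at the transition state of the cyano member and that O6-C8 has made 39% of its change in bond order.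

How long is the breaking bond at that point? The calculation gives C8-N9 measuring 2.30 Å at the transition state of the hydroxymethyl member and C8-N9 measuring 2.29 Å at the transition state of the 1-hydroxyethyl member. In the other group it gives N9-C8 measuring 2.26 Å at the transition state of the ethynyl member and N9-C8 measuring 2.18 Å at the transition state of the cyano member.

With one bond at C8 going and the other coming, the charges on the ring atoms are the next thing to look at. What does the nitrogen carry as C8 departs from it? The calculation gives, in rising order of the charge on N9 at the transition state: the 1-hydroxyethyl member, -0.51 e, and the hydroxymethyl member, -0.51 e, and the ethynyl member, -0.49 e, about the same; the cyano member, -0.46 e.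

Now the migrating carbon, the atom that bears the varied group. The calculation gives a charge of -0.06 e on C8 at the transition state of the hydroxymethyl member and a charge of -0.06 e on C8 at the transition state of the 1-hydroxyethyl member. For the two members with a triple bond it gives a charge of -0.11 e on C8 at the transition state of the ethynyl member and a charge of -0.13 e on C8 at the transition state of the cyano member. Does the charge on C8 go along with the barrier here?

Among the four members, in every pair that differs in both, the lower barrier in electronic energy above the minimum at the reactant end of the path at ωB97M-V/def2-TZVP//B3LYP-D3(BJ)/def2-SVP in the gas phase goes with the less negative charge on C8 at the transition state; in one further pair the barrier differs though that charge does not.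

The oxygen that receives the carbon remains. The calculation gives a charge of -0.49 e on O6 at the transition state of the hydroxymethyl member and a charge of -0.49 e on O6 at the transition state of the 1-hydroxyethyl member. In the other group it gives a charge of -0.45 e on O6 at the transition state of the ethynyl member and a charge of -0.43 e on O6 at the transition state of the cyano member. Does the charge on O6 go along with the barrier here?

Among the four members, in every pair that differs in both, the lower barrier in electronic energy above the minimum at the reactant end of the path at ωB97M-V/def2-TZVP//B3LYP-D3(BJ)/def2-SVP in the gas phase goes with the more negative charge on O6 at the transition state; in one further pair the barrier differs though that charge does not.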